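Groups on and next to the reacting atoms, straight off the drawing: `O=c1o[cH:5][cH:1][cH:7][c:4]1C(F)(F)F.c1coc([C:3]#[CH:8])n1>>O=C1O[C@@H:5]2[CH:1]=[CH:7][C@@:4]1(C(F)(F)F)[C:3](c1ncco1)=[CH:8]2`. The step drawn here, read from left to right, is a Diels-Alder reaction of a 2-pyrone with an alkyne.

The pyrone is a six-membered ring of five carbons and one oxygen. C4 carries the trifluoromethyl group and is bonded to the ring's carbonyl carbon. At the other end of the carbon run C4, C7, C1, C5, the atom C5 carries one hydrogen and is bonded to the ring oxygen. C7 and C1 lie between these two, with one hydrogen each. So the two pyrone ends that take new bonds look different: C4 has no hydrogen and has the carbonyl beside it, while C5 has a hydrogen and the ring oxygen on it.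

The alkyne is terminal. C8 carries its hydrogen and C3 carries the oxazole, a five-membered ring attached through the carbon that lies between its oxygen and its nitrogen.

Two bonds form: C4-C3 and C5-C8. Note the pairing: the oxazole-bearing alkyne carbon goes onto the trifluoromethyl-bearing carbon, and the alkyne's hydrogen-bearing carbon goes onto the carbon attached to the ring oxygen. Inside the old ring, C7-C1 rises to a double bond, and C4-C7 and C1-C5 each drop to a single bond. C3-C8 goes from a triple to a double bond.

What is new in the product is the bicycle: C4 and C5 are bridgeheads linked by three two-atom bridges, namely C7-C1, C3-C8 and the lactone unit. C4 now bears the trifluoromethyl group, the carbonyl carbon, C7 and C3; C5 bears its hydrogen, the ring oxygen, C1 and C8.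

Both barriers are electronic energies in the gas phase, counted from the separated molecules, on geometries from B3LYP-D3(BJ)/def2-SVP. +8.1 kcal/mol: by so much this step's barrier moves from B3LYP-D3(BJ)/def2-SVP, 16.3 kcal/mol, to ωB97M-V/def2-TZVP, 24.4 kcal/mol. Eight of ten of the 77 steps of its class computed alike show a move between +4.0 kcal/mol and +8.1 kcal/mol, with a median of +4.7 kcal/mol: this step lies at the upper edge of that span. For a next step of this class computed alike: add the class's median to the barrier at B3LYP-D3(BJ)/def2-SVP and allow for 3.4 kcal/mol: in eight of ten or more of these steps the sum lay that near the barrier at ωB97M-V/def2-TZVP. On this step itself 16.3 kcal/mol with the median added gives 21.0 kcal/mol, 3.4 kcal/mol from the 24.4 kcal/mol at ωB97M-V/def2-TZVP: within that allowance; taken as it is, the barrier at B3LYP-D3(BJ)/def2-SVP misses that at ωB97M-V/def2-TZVP by 8.1 kcal/mol; this step is itself among the 77 steps counted.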